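`c1c[c:1]([C:6]#[N:7])co1`

Two bonds have to change: C6-C1 breaks and N7-C1 forms. Everything else in `c1c[c:1]([C:6]#[N:7])co1` stays as drawn. The furan ring keeps its five atoms, and C6 and N7 remain triply bonded to each other, so the product is `c1c[c:1]([N+:7]#[C-:6])co1`, with a formal positive charge on N7 and a formal negative charge on C6. The two-atom group swaps the end by which it holds on to the ring carbon. At the saddle point the reacting atoms C1, C6 and N7 form a ring of three atoms.

What must be known before any energy can be read? The convention: unless something else is named, an energy here is an electronic energy at B3LYP-D3(BJ)/def2-SVP in the gas phase, and a barrier is counted from the minimum at the reactant end of the path. The saddle point and the minima on both sides of it were optimised at that level, and each further level is a single point on those structures.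

How high is the climb from the nitrile to the saddle point? For the geometry's own level the calculation gives a barrier of 63.1 kcal/mol in electronic energy above the minimum at the reactant end of the path at B3LYP-D3(BJ)/def2-SVP in the gas phase. What remains of that number when the dispersion term is left out? The calculation then gives a barrier of 63.2 kcal/mol in electronic energy above the minimum at the reactant end of the path at B3LYP/def2-SVP//B3LYP-D3(BJ)/def2-SVP in the gas phase. And what does the third level say of the same structures? There the calculation gives a barrier of 59.7 kcal/mol in electronic energy above the minimum at the reactant end of the path at M06-2X/def2-TZVP//B3LYP-D3(BJ)/def2-SVP in the gas phase.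

A barrier alone says nothing about where the path ends, and a sceptic asks for that too. How does the isocyanide stand in energy against the nitrile? The calculation gives a 21.5 kcal/mol reaction energy in electronic energy between the minima at the two ends of the path at B3LYP-D3(BJ)/def2-SVP in the gas phase. With the dispersion term left out it gives a 21.7 kcal/mol reaction energy in electronic energy between the minima at the two ends of the path at B3LYP/def2-SVP//B3LYP-D3(BJ)/def2-SVP in the gas phase. The third level gives a 21.8 kcal/mol reaction energy in electronic energy between the minima at the two ends of the path at M06-2X/def2-TZVP//B3LYP-D3(BJ)/def2-SVP in the gas phase.

Now the shifts of the barrier against the geometry's own level, in the same order. According to the calculation, at B3LYP-D3(BJ)/def2-SVP, in electronic energy, the D3(BJ) dispersion term moves the barrier, counted from the minimum at the reactant end of the path, by 0.1 kcal/mol, which counts as about the same. For the third level, in electronic energy in the gas phase, the change from B3LYP-D3(BJ)/def2-SVP to M06-2X/def2-TZVP//B3LYP-D3(BJ)/def2-SVP lowers the barrier, counted from the minimum at the reactant end of the path, by 3.4 kcal/mol.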